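A: How high is the barrier for this copper hydride step?

B: Take the drawing first. `[CuH:3]<-1<-2(<-[P](C(C)C)(C(C)C)CC[P]2(C(C)C)C(C)C)<-[CH2:4]=[CH:2]1C/N=C1\S/C(C(N1C)=O)=C\c1ccc(OC)cc1>>[Cu:3]<-1(<-[P](CC[P]1(C(C)C)C(C)C)(C(C)C)C(C)C)[CH2:4][CH2:2]C/N=C1\S/C(=C\c2ccc(OC)cc2)C(N1C)=O`. OrbMol v2 (a neural network potential) supplied the structures and energies; the potential was trained to reproduce ωB97M-V/def2-TZVPD, and geometries and energies carry a correction from a small network, which learned at that level from related steps but from none that leave copper on the end carbon.

A: What sits on the metal?

B: Cu3 carries H3 and holds the alkene side-on through C2 and C4. At the start Cu3 bears bis(diisopropylphosphino)ethane. Both phosphorus atoms lend electrons to Cu3, and the ethane bridge closes a chelate ring with the metal.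

A: And the rest of the substrate?

B: C4 is the terminal alkene carbon. C2 carries a methylene group that leads to an imine nitrogen. The imine carbon belongs to a ring holding sulfur and nitrogen, and that ring bears an N-methyl group, a carbonyl group and a methoxybenzylidene group.

A: Which atoms move?

B: As drawn, C2-H3 forms, and Cu3-H3 and Cu3-C2 break. The drawing keeps Cu3 on C4 through to the end, with both phosphorus atoms still on the metal. As drawn, the step is an insertion of an alkene into a copper-hydrogen bond that leaves copper on the end carbon.

A: Who chose that direction of addition, and what about the other one?

B: The direction of addition was set by the drawing and not found by the calculation, and the direction that puts Cu3 on C2 is not part of this account.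

A: Did the imine or the carbonyl group get a turn?

B: No other reactive group of the molecule was examined.

A: Which spin state applies?

B: The complex was treated as a singlet at all three points.

A: How does the shape go from the outset to the top?

B: Cu3-H3 moves from 1.59 Å at the outset to 1.61 Å at the top. Cu3-C2 moves from 2.16 Å at the outset to 2.09 Å at the top. C2-C4 moves from 1.36 Å at the outset to 1.42 Å at the top. C2-H3 is 1.66 Å at the top.

A: And at the finish?

B: No bond lengths are given for the end, as too few were checked.

A: Back to my question, then, the barrier.

B: Counting starts at the starting form, with gas-phase electronic energy. The step demands a climb of 7.0 kcal/mol to the saddle point. A single initial conformer underlies the barrier.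

A: Where does the end lie?

B: The end lies 15.6 kcal/mol below the start. Electronic energies contain no zero-point energy, while a hydrogen moves in this step.

A: What about the neighbouring steps of the cycle?

B: The remaining steps of the cycle were not calculated.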